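In `O[CH:5]=[CH2:9].[H]/N=[CH:6]/[NH:1]C>>[H]/N=[CH:6]/[CH2:9][CH:5](O)[NH:1]C` I have to make C6-C9 and N1-C5 and break N1-C6. C5-C9 drops to a single bond. I read the two sides once more. On the left, C5 carries the hydroxyl group and is doubly bonded to C9, a methylene end. C6 is bonded to N1, which bears the methyl group, and doubly bonded to a nitrogen with its hydrogen. On the right, that double bond is still there, C6 is attached to C9, and C5 carries both N1 and the hydroxyl group. The methylamino group has moved from C6 to C5. I take N1, C5, C9 and C6 as the reacting atoms. At the saddle point they form a ring of four atoms.

The saddle point and the minima on both sides were optimised at B3LYP-D3(BJ)/def2-SVP in gas phase. Every other level is a single point on those structures. What does the barrier of this step come to at each level? Which way does each level differ from the geometry's own, and by how much?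

I fix the convention now: energies are given in electronic energy at B3LYP-D3(BJ)/def2-SVP in the gas phase, unless something else is named, and a barrier is counted from the separated molecules. My reference is the geometry's own level, where the step has a 53.2 kcal/mol barrier in electronic energy above the separated molecules at B3LYP-D3(BJ)/def2-SVP in the gas phase.

Now the other levels, one at a time. I begin with the level that keeps the reference's basis set. It gives a 59.6 kcal/mol barrier in electronic energy above the separated molecules at B3LYP/def2-SVP//B3LYP-D3(BJ)/def2-SVP in the gas phase. Next I change both the functional and the basis set. The step then has a 54.2 kcal/mol barrier in electronic energy above the separated molecules at M06-2X/def2-TZVP//B3LYP-D3(BJ)/def2-SVP in the gas phase. I keep that basis set and change the functional once more. Here the calculation arrives at a 54.5 kcal/mol barrier in electronic energy above the separated molecules at ωB97M-V/def2-TZVP//B3LYP-D3(BJ)/def2-SVP in the gas phase.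

I turn to the shifts, in the same order. Set against B3LYP-D3(BJ)/def2-SVP, B3LYP/def2-SVP//B3LYP-D3(BJ)/def2-SVP raises the barrier, counted from the separated molecules, by 6.4 kcal/mol, both in electronic energy in the gas phase. Then the last level in my row. Set against B3LYP-D3(BJ)/def2-SVP, ωB97M-V/def2-TZVP//B3LYP-D3(BJ)/def2-SVP raises the barrier, counted from the separated molecules, by 1.4 kcal/mol, both in electronic energy in the gas phase.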